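At the reactant end of the path stand two partners. The nitronate `C[C:8](C)=[N+:5]([O-])[O-]` has C8 bonded to two methyl groups and double-bonded to N5; N5 bears a formal positive charge and holds two oxygens, each with a formal negative charge. The aldehyde `CC(C)[CH:9]=[O:3]` has C9 bonded to a hydrogen and an isopropyl group and double-bonded to O3. With the reacting atoms labelled, the step is drawn as `C[C:8](C)=[N+:5]([O-])[O-].CC(C)[CH:9]=[O:3]>>CC(C)[C@H:9]([C:8](C)(C)[N+:5](=O)[O-])[O-:3]`. The step drawn here, read from left to right, is an addition of a nitronate to an aldehyde, the carbon-carbon step of the Henry reaction.

Comparing the two sides of the drawing gives the bonds at stake. C8-C9 forms. C8-N5 drops to a single bond, and C9-O3 drops to a single bond. On the right-hand side, C8 is bonded to two methyl groups, to N5 and to C9. N5 still holds both of its oxygens, one of them drawn with a double bond. O3 carries a formal negative charge, and C9 bears four different groups. The pair has one net negative charge on each side of the arrow. Three things stay open: the place of the transition state on the way, its height, and the extent of the new bond there.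

Unless the sentence names something else, read every energy as electronic energy at B3LYP-D3(BJ)/ma-def2-SVP (with p functions on hydrogen) in a conductor-like polarizable continuum model of dimethyl sulfoxide and every barrier as measured from the complex of the two partners; the geometries were optimised in that medium too. The bond orders are of Wiberg's kind, in the IAO basis. The path runs in one stage.

Along this path, the atoms to watch are C8 and C9. At 23% of the stretch of the path in which the bonds change, the electronic energy at B3LYP-D3(BJ)/ma-def2-SVP (with p functions on hydrogen) in a conductor-like polarizable continuum model of dimethyl sulfoxide is 3.3 kcal/mol above the complex of the two partners, with C8-C9 at 2.51 Å (bond order 0.10). At what place on the stretch is C8-C9 midway through its change? C8-C9 reaches half of its change at 69% of the stretch of the path in which the bonds change.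

Where does the transition state lie? 80% of that stretch lies before the transition state. How high is that saddle point? In the calculation the climb to it comes to a barrier of 10.1 kcal/mol at B3LYP-D3(BJ)/ma-def2-SVP (with p functions on hydrogen) in a conductor-like polarizable continuum model of dimethyl sulfoxide, in electronic energy, above the complex of the two partners, set beside a barrier of 10.4 kcal/mol at ωB97M-V/def2-TZVP//B3LYP-D3(BJ)/ma-def2-SVP (with p functions on hydrogen) in a conductor-like polarizable continuum model of dimethyl sulfoxide, in electronic energy, above the complex of the two partners. How far has C8-C9 come at the saddle point? At the transition state the forming bond stands at 68% of its change in bond order; under 40% counts as early and over 60% as late, so it is late; the per cent of the stretch measures something else, the place on the way.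

Once again the atoms to look at are C8 and C9. At 100% of the stretch of the path in which the bonds change, the electronic energy at B3LYP-D3(BJ)/ma-def2-SVP (with p functions on hydrogen) in a conductor-like polarizable continuum model of dimethyl sulfoxide is 9.3 kcal/mol above the complex of the two partners, with C8-C9 at 1.71 Å (bond order 0.76). For the step as drawn, the calculation finds a reaction energy of 8.7 kcal/mol at B3LYP-D3(BJ)/ma-def2-SVP (with p functions on hydrogen) in a conductor-like polarizable continuum model of dimethyl sulfoxide, in electronic energy, between the minima at the two ends of the path.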